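`C[n:6]1[n:1][n:5][c:7](CCc2ccccc2)[n:3]1`

Notes to self on this tetrazole. The ring has five atoms, a methyl group sits on N6, and C7 carries a two-carbon chain ending in a phenyl ring. The reaction as drawn is `C[n:6]1[n:1][n:5][c:7](CCc2ccccc2)[n:3]1>>C[N-:6][N+:3]#[C:7]CCc1ccccc1.[N:1]#[N:5]`. The step drawn here, read from left to right, is a loss of dinitrogen from a 2,5-disubstituted tetrazole to a nitrile imine. Two ring bonds break, C7-N5 and N6-N1. N1 and N5 leave as dinitrogen. C7-N3 is drawn as a triple bond in the organic product, with a formal plus on N3 and a formal minus on N6.

From the structures the forecaster reasoned that the barrier would depend on how far the ring would have to stretch before the triple bond of dinitrogen began to pay back. The forecaster expected the methyl group on N6 to do little for the negative charge there. It reasoned that two saturated carbons would insulate the phenyl ring from the dipole. The forecaster concluded that the barrier would be set by the lost ring stabilization and by stretching two bonds at once. For the balance of the step, the forecaster expected the strong triple bond of dinitrogen to be set against a high-energy nitrile imine and the lost ring. It reasoned that the electronic energy should end somewhat uphill.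

Now the numbers, with one convention for the notes: energies are given in electronic energy at ωB97M-V/def2-TZVP//B3LYP-D3(BJ)/def2-SVP in the gas phase, unless something else is named, and a barrier is counted from the reactant at its lowest located minimum. The calculation places the saddle point at a barrier of 51.3 kcal/mol in electronic energy above the reactant at its lowest located minimum at ωB97M-V/def2-TZVP//B3LYP-D3(BJ)/def2-SVP in the gas phase. As to the climb, the blind forecast of 42.0 kcal/mol for the barrier in electronic energy above the reactant at its lowest located minimum at ωB97M-V/def2-TZVP//B3LYP-D3(BJ)/def2-SVP in the gas phase was 9.3 kcal/mol too low.

Next, the kinds of energy, starting with a barrier of 47.5 kcal/mol in electronic energy with zero-point energy above the reactant at its lowest located minimum at ωB97M-V/def2-TZVP//B3LYP-D3(BJ)/def2-SVP in the gas phase. For the shift at the geometry level, going from electronic energy to electronic energy with zero-point energy at B3LYP-D3(BJ)/def2-SVP in the gas phase lowers the barrier, counted from the reactant at its lowest located minimum, by 3.8 kcal/mol.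

The enthalpy of activation is the enthalpy difference between the saddle point and the reactant, which puts the thermal heat terms on top of the zero-point-corrected energy. Here the saddle point stands at a barrier of 48.1 kcal/mol in enthalpy above the reactant at its lowest located minimum at ωB97M-V/def2-TZVP//B3LYP-D3(BJ)/def2-SVP in the gas phase. In the same way, going from electronic energy to enthalpy at B3LYP-D3(BJ)/def2-SVP in the gas phase lowers the barrier, counted from the reactant at its lowest located minimum, by 3.2 kcal/mol.

Free energy comes next, as a barrier of 47.2 kcal/mol in free energy (harmonic, 1 atm) above the reactant at its lowest located minimum at ωB97M-V/def2-TZVP//B3LYP-D3(BJ)/def2-SVP in the gas phase. The Grimme treatment of the low modes gives a barrier of 47.1 kcal/mol in free energy (low modes after Grimme, 1 atm) above the reactant at its lowest located minimum at ωB97M-V/def2-TZVP//B3LYP-D3(BJ)/def2-SVP in the gas phase. Changing the standard state gives a barrier of 47.2 kcal/mol in free energy (harmonic, 1 M) above the reactant at its lowest located minimum at ωB97M-V/def2-TZVP//B3LYP-D3(BJ)/def2-SVP in the gas phase, and with both changes the step has a barrier of 47.1 kcal/mol in free energy (low modes after Grimme, 1 M) above the reactant at its lowest located minimum at ωB97M-V/def2-TZVP//B3LYP-D3(BJ)/def2-SVP in the gas phase. Going from electronic energy to free energy (low modes after Grimme, 1 M) at B3LYP-D3(BJ)/def2-SVP in the gas phase lowers the barrier, counted from the reactant at its lowest located minimum, by 4.2 kcal/mol.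

Where does the count start? All of the above starts from the reactant's lowest minimum. The path has a starting point of its own, and from there the saddle point stands at a barrier of 50.5 kcal/mol in electronic energy above the minimum at the reactant end of the path at ωB97M-V/def2-TZVP//B3LYP-D3(BJ)/def2-SVP in the gas phase.

Now where the step leads. The path ends at a reaction energy of 25.1 kcal/mol in electronic energy between the minima at the two ends of the path at ωB97M-V/def2-TZVP//B3LYP-D3(BJ)/def2-SVP in the gas phase. The geometry level has a reaction energy of 23.1 kcal/mol in electronic energy between the minima at the two ends of the path at B3LYP-D3(BJ)/def2-SVP in the gas phase. The separated products have a reaction energy of 27.6 kcal/mol in electronic energy between the separate, relaxed molecules of the two sides at ωB97M-V/def2-TZVP//B3LYP-D3(BJ)/def2-SVP in the gas phase. The blind forecast of 12.0 kcal/mol for the reaction energy in electronic energy between the separate, relaxed molecules of the two sides at ωB97M-V/def2-TZVP//B3LYP-D3(BJ)/def2-SVP in the gas phase was 15.6 kcal/mol too low.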